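`C[c:8]1[cH:2][cH:9]c(=O)o[cH:4]1.CC(C)(C)[C:1]#[CH:3]`

In the reaction as drawn, a methyl group sits on C8, right next to the reacting atom C4, and a tert-butyl group sits on the reacting atom C1: `C[c:8]1[cH:2][cH:9]c(=O)o[cH:4]1.CC(C)(C)[C:1]#[CH:3]>>CC(C)(C)[C:1]1=[CH:3][C@H:4]2OC(=O)[C@@H:9]1[CH:2]=[C:8]2C`. The step drawn here, read from left to right, is a Diels-Alder reaction of a 2-pyrone with an alkyne. The pyrone `C[c:8]1[cH:2][cH:9]c(=O)o[cH:4]1` is a six-membered ring of five carbons and one oxygen, with a carbonyl group on the ring carbon beside that oxygen. C4 is bonded to the ring oxygen and C9 to the carbonyl carbon, and each carries one hydrogen. The alkyne `[CH:3]#[C:1]C(C)(C)C` has its triple bond at the end of the chain, between C1 and C3, and C3 carries one hydrogen. The right side is one molecule, `C[C:8]1=[CH:2][C@H:9]2C(=O)O[C@@H:4]1[CH:3]=[C:1]2C(C)(C)C`. Two bonds are new there: C9-C1 forms, and C4-C3 forms. No bond is gone from the drawing. Drawn with alternating bonds, the pyrone has its double bonds at C9-C2 and C8-C4; both drop to single bonds, and C2-C8 rises to a double bond. C1-C3, triple in the alkyne, is a double bond in the product. C4 and C9 are now bridgeheads, joined by three bridges of two atoms each: C3 and C1, C8 and C2, and the ring oxygen with the carbonyl carbon. Each reaction energy is taken between the separate, relaxed molecules of the two sides; the energies are electronic, in the gas phase; both levels are run on one set of geometries, from B3LYP-D3(BJ)/def2-SVP. The reaction energy of this step is -36.5 kcal/mol at M06-2X/def2-TZVP, -41.5 kcal/mol at ωB97M-V/def2-TZVP; the shift is -5.0 kcal/mol. Over 389 counted steps of this class, the shift has its median at -4.9 kcal/mol; -5.9 kcal/mol to -4.3 kcal/mol holds eight of ten; among those counted, this step lies inside that span. Given a further step of the class, take 4.9 kcal/mol off its reaction energy at M06-2X/def2-TZVP to estimate the one at ωB97M-V/def2-TZVP, allowing 1.0 kcal/mol, as far as that span reaches from the median; it is the shift's spread that the margin measures: how near either level comes to the true value is another matter. On this step: -36.5 kcal/mol less 4.9 kcal/mol gives -41.4 kcal/mol; the value computed at ωB97M-V/def2-TZVP is -41.5 kcal/mol; 0.1 kcal/mol apart, inside the margin.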